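`O=[c:4]1[o:8][n:6][c:1](-[c:9]2ccc(Cc3ccccc3)o2)[o:7]1`

Trust nothing yet but the drawing. The reactant holds a five-membered ring that runs C4, O8, N6, C1, O7 and back to C4. C4 carries a carbonyl oxygen outside the ring and has both O7 and O8 as ring neighbours. N6 stands between O8 and C1. C1 carries a furan ring through the furan carbon C9, and that furan bears a benzyl group on its other carbon next to the furan oxygen.

The reaction as drawn is `O=[c:4]1[o:8][n:6][c:1](-[c:9]2ccc(Cc3ccccc3)o2)[o:7]1>>O=[C:4]=[O:8].c1ccc(Cc2cc[c:9]([N:6]=[C:1]=[O:7])o2)cc1`.

As drawn, from left to right, this step is a loss of carbon dioxide from a dioxazolone to an isocyanate (the Lossen type).

On the right of the arrow, C4 and O8 stand in carbon dioxide, while N6, C1 and O7 make up an isocyanate group on C9. The drawing demands this: C9-N6 forms, while C9-C1, N6-O8 and C4-O7 break.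

The forecaster reasoned that N6-O8 would stretch first as the weakest link. It reasoned that C9 would reach for N6 before giving up C1, so C9-N6 should change before C9-C1. The forecaster expected an early transition state with the nitrogen-oxygen bond only partly broken and the migration barely started. It reasoned that loss of carbon dioxide and completion of the shift would come in turn, which would give a path in two stages. The forecaster judged that the barrier would be set by a weak bond breaking and a ring that would still need stretching.

Each of these claims can now be tested. Unless the sentence names something else, read every energy as electronic energy at B3LYP-D3(BJ)/def2-SVP in the gas phase and every barrier as measured from the minimum at the reactant end of the path. Also, by bond order is meant the Wiberg bond order in the IAO basis.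

How far does C9 stand from N6 near the start of the stretch, and how long is C4-O7 there? The point at 3% of the stretch of the path in which the bonds change has an electronic energy at B3LYP-D3(BJ)/def2-SVP in the gas phase of 12.1 kcal/mol above the minimum at the reactant end of the path, with 2.34 Å for C9-N6 (bond order 0.02), 1.48 Å for C9-C1 (1.01), 1.50 Å for N6-O8 (0.92), 1.51 Å for C4-O7 (0.83).

Where does the transition state lie? The transition state lies at 30% of the stretch of the path in which the bonds change. As to its place between the two ends, the blind forecast that the transition state would be early does not hold: early or late is judged here by the bond orders: on average the four forming and breaking bonds have come 43% of their way at the transition state (early under 40%, late over 60%), which makes it central; the place on the way, in per cent of the stretch, is a second measure.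

How high does that saddle stand? One calculation arrives at a barrier that comes to 42.8 kcal/mol above the minimum at the reactant end of the path, in electronic energy at ωB97M-V/def2-TZVP//B3LYP-D3(BJ)/def2-SVP in the gas phase. Beside it stands a barrier that comes to 39.0 kcal/mol above the minimum at the reactant end of the path, in electronic energy at B3LYP-D3(BJ)/def2-SVP in the gas phase. The blind forecast of 30.0 kcal/mol for the barrier in electronic energy above the minimum at the reactant end of the path at B3LYP-D3(BJ)/def2-SVP in the gas phase was 9.0 kcal/mol too low.

Do N6-O8 and C4-O7 let go as a pair? Along the path C4-O7 and N6-O8 change together. And does C9-N6 wait for N6-O8? Along the path C9-N6 lags behind N6-O8. The pair C9-N6 and C9-C1 remains: the blind forecast that C9-N6 would change before C9-C1 along the path has the numbers leaning in its favour: they put C9-N6 ahead, though not by enough on every measure for a firm call. The forecast that the path would run in two stages does not hold: along the path the bonds change in one stage.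

How much is left of N6-O8 and C4-O7 further on, and what has become of C9-N6? The point at 50% of the stretch of the path in which the bonds change has an electronic energy at B3LYP-D3(BJ)/def2-SVP in the gas phase of 26.9 kcal/mol above the minimum at the reactant end of the path, with 1.80 Å for C9-N6 (bond order 0.54), 1.52 Å for C9-C1 (0.75), 2.28 Å for N6-O8 (0.05), 2.23 Å for C4-O7 (0.09).

From the point at 50% of that stretch the energy has 77.0 kcal/mol yet to fall to the minimum at the product end of the path. The step has a -50.1 kcal/mol reaction energy between the minima at the two ends of the path, in electronic energy at B3LYP-D3(BJ)/def2-SVP in the gas phase.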